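`COC(=O)[C:6](/[CH:1]=[CH:5]/N(C)C(C)=O)=[N+:4]=[N-:3]`

Notes on one ring closure, two members, starting from the drawings. C6 carries the ester group and the diazo unit, with N4 on C6 and N3 at the free end. C6 is joined to C1, and C1 is double-bonded to C5. The one change is the group on C5: acetyl(methyl)amino in `COC(=O)[C:6](/[CH:1]=[CH:5]/N(C)C(C)=O)=[N+:4]=[N-:3]`, methoxy in `CO/[CH:5]=[CH:1]/[C:6](=[N+:4]=[N-:3])C(=O)OC`. The drawn product ring has five atoms, two of them nitrogen. In the step, C5-N3 forms, C5-C1 and C6-N4 drop to single bonds and C1-C6 rises to a double bond. The varied group stands on C5, an atom that gains a bond.

The forecaster reasoned that both groups pushed lone-pair density into the C1-C5 double bond and on into the diazo unit. It reasoned that this stabilised the open form. The forecaster thought this conjugation was lost at the transition state as C5 turned tetrahedral. The stronger the donor, the higher the barrier should be. The forecaster judged a nitrogen lone pair a better donor than an oxygen lone pair. The forecaster argued that the acetyl group would compete for that lone pair, but it concluded, probably mistakenly, that the amide nitrogen still gave up density more readily than the methoxy oxygen, which is usually ranked the stronger π donor of the two. The forecaster expected the methoxy member to have the lower barrier, and it guessed a size for the gap as well.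

The level is ωB97M-V/def2-TZVP//B3LYP-D3(BJ)/def2-SVP in the gas phase and the energies are given in electronic energy, unless something else is named; a barrier is counted from the minimum at the reactant end of the path. On the two barriers, the blind forecast that the methoxy member would have the lower barrier does not hold: the barrier in electronic energy above the minimum at the reactant end of the path at ωB97M-V/def2-TZVP//B3LYP-D3(BJ)/def2-SVP in the gas phase for the methoxy member, 29.1 kcal/mol, is higher than that for the acetyl(methyl)amino member, 27.7 kcal/mol. The blind forecast of 2.0 kcal/mol for the gap by which the methoxy member would lie below the other, both barriers taken in electronic energy above the minimum at the reactant end of the path at ωB97M-V/def2-TZVP//B3LYP-D3(BJ)/def2-SVP in the gas phase, came out 3.4 kcal/mol too large. Going from one member to the other, the barrier in electronic energy above the minimum at the reactant end of the path at ωB97M-V/def2-TZVP//B3LYP-D3(BJ)/def2-SVP in the gas phase of the methoxy member lies 1.4 kcal/mol above that of the acetyl(methyl)amino member.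

Now the transition states. The bond to ask about is C5-N3, which closes on the atom carrying the varied group. Bond orders are Wiberg bond orders in the IAO basis and charges are IAO charges, at B3LYP-D3(BJ)/def2-SVP. The two members are about the same in the C5-N3 distance and the charge on N3, all at the transition state. Then C5 itself, the atom that holds the group. The charge on C5 at the transition state of the methoxy member, 0.04 e, is more positive than that at the transition state of the acetyl(methyl)amino member, -0.06 e. And the position along the path? The transition state is central in both members.

Where does the step end? The reaction energy in electronic energy between the minima at the two ends of the path at ωB97M-V/def2-TZVP//B3LYP-D3(BJ)/def2-SVP in the gas phase for the acetyl(methyl)amino member, -0.2 kcal/mol, and that for the methoxy member, -0.9 kcal/mol, are about the same.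

The level used for the geometries has barriers of its own to set beside these. The acetyl(methyl)amino member has a barrier for the acetyl(methyl)amino member of 27.9 kcal/mol in electronic energy above the minimum at the reactant end of the path at B3LYP-D3(BJ)/def2-SVP in the gas phase. The methoxy member comes to a barrier for the methoxy member of 29.3 kcal/mol in electronic energy above the minimum at the reactant end of the path at B3LYP-D3(BJ)/def2-SVP in the gas phase.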